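`CC(C)(C)[CH2:3][CH2:1][N+:5](C)(C)[O-:8]`

As drawn, a tert-butyl group sits on C3, and the neighbouring carbon C1 carries N5, a nitrogen with two methyl groups and the oxygen O8: `CC(C)(C)[CH2:3][CH2:1][N+:5](C)(C)[O-:8]>>CC(C)(C)[CH:3]=[CH2:1].C[N:5](C)[OH:8]`. As drawn, from left to right, this step is a Cope elimination. The reactant `CC(C)(C)[CH2:3][CH2:1][N+:5](C)(C)[O-:8]` is an amine oxide, with a formal positive charge on N5 and a formal negative charge on O8. C3 and C1 are both methylene carbons, and H3 is one of the two hydrogens on C3. O8 and H3 start in the same molecule, and this one reactant gives two products. Two bonds break, H3-C3 and C1-N5, and one forms, H3-O8, as H3 passes from C3 to O8. C3-C1 rises to a double bond. The alkene `[CH2:1]=[CH:3]C(C)(C)C` has the tert-butyl group on C3 and ends in the methylene carbon C1. The second product, the hydroxylamine `C[N:5](C)[OH:8]`, has the former H3 on O8, and N5 and O8 carry no formal charge. No structure was relaxed in a solvent model: each such model acts on the gas-phase geometries as they are; barriers are told in electronic energy, at B3LYP-D3(BJ)/def2-SVP; each barrier stands above the reactant at its lowest located minimum. This step's barrier stands at 18.2 kcal/mol in the gas phase and at 24.5 kcal/mol in a conductor-like polarizable continuum model of acetonitrile; that makes a shift of +6.3 kcal/mol. In the class as counted, 73 steps, the shift of the barrier has +4.5 kcal/mol as its median and +2.5 kcal/mol to +5.5 kcal/mol as the span of eight in ten; this step is one of the counted; it lies above that span. Should a further step of the class come up, the class's rule gives that step's barrier in the conductor-like model of acetonitrile as the one in the gas phase plus 4.5 kcal/mol; the margin that goes with the estimate is 2.0 kcal/mol (so far does the span reach from its median); the margin is as wide as the shift scatters in the class and says nothing of a model's accuracy. On the present step 18.2 kcal/mol plus 4.5 kcal/mol comes out at 22.7 kcal/mol; in the conductor-like model of acetonitrile the calculation finds 24.5 kcal/mol, and that leaves 1.8 kcal/mol, inside the margin; the barrier in the gas phase, left as it is, lies 6.3 kcal/mol from the value computed in the conductor-like model of acetonitrile; the margin goes by the span's longer side, so a step past the end that lies nearer the median may still be inside it. On the same geometries the more reliable ωB97M-V/def2-TZVP gives this step a gas-phase barrier of 27.6 kcal/mol.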